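I start at the reactant end of the path, with the two molecules as drawn. The whole step reads `N#Cc1cccc([N:8]=[N+:6]=[N-:2])c1.N#C[C:9](C#N)=[CH2:7]>>N#Cc1cccc([N:8]2[N:6]=[N:2][CH2:7][C:9]2(C#N)C#N)c1`. As drawn, from left to right, this step is a 1,3-dipolar cycloaddition of an azide to an alkene.

I take the azide. Three nitrogens stand in a chain. N8 carries the benzene ring, N6 is the central atom with the formal positive charge, and N2 is the terminal atom with the formal negative charge. The ring also bears a cyano group, meta to the azide. Now the alkene. C7 is the methylene end. C9 carries two cyano groups. C9-C7 is the double bond between them.

Next I compare the two sides of the drawing. On the right, N8 is bonded to C9 and N2 is bonded to C7. Two bonds form, N8-C9 and N2-C7. I count the new ring: N8, N6, N2, C7, C9. That makes five atoms. C9-C7 drops to a single bond. N8-N6 drops to a single bond as well. N6-N2 is drawn double on both sides.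

The drawing leaves two things open. One is the place of the transition state on the path. The other is the order in which the two new bonds change.

I fix my terms now. By bond order is meant the Wiberg bond order in the IAO basis. The setting, unless another is named: electronic energy, B3LYP-D3(BJ)/def2-SVP, the gas phase, with a barrier measured from the complex of the two partners.

I look at N8-C9 and N2-C7. At 1% of the stretch of the path in which the bonds change, the electronic energy at B3LYP-D3(BJ)/def2-SVP in the gas phase is 6.3 kcal/mol above the complex of the two partners, with N8-C9 at 2.65 Å (bond order 0.04), N2-C7 at 2.48 Å (0.08).

Where does the transition state lie? 43% of the stretch of the path in which the bonds change lies before the transition state. How far have N8-C9 and N2-C7 changed there? At the transition state the two forming bonds stand, on average, at 38% of their change in bond order; under 40% counts as early and over 60% as late, so it is early; the per cent of the stretch measures something else, the place on the way. Which of the two has come further? N2-C7 is further along than N8-C9 at the transition state. How high does the transition state stand? The calculation gives a barrier of 18.7 kcal/mol above the complex of the two partners, in electronic energy at B3LYP-D3(BJ)/def2-SVP in the gas phase. The same climb also comes out as a barrier of 23.6 kcal/mol above the complex of the two partners, in electronic energy at ωB97M-V/def2-TZVP//B3LYP-D3(BJ)/def2-SVP in the gas phase.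

Do N2-C7 and N8-C9 change together or one after the other? Along the path N2-C7 changes before N8-C9. N2-C7 is half changed at 42% of the stretch of the path in which the bonds change, and N8-C9 is half changed at 68% of that stretch.

Then I return to N2-C7 and N8-C9. At 49% of the stretch of the path in which the bonds change, the electronic energy at B3LYP-D3(BJ)/def2-SVP in the gas phase is 18.2 kcal/mol above the complex of the two partners, with N8-C9 at 2.26 Å (bond order 0.28), N2-C7 at 1.79 Å (0.63). The point at 49% of that stretch is not the path's end: its energy stands 27.0 kcal/mol above the minimum at the product end of the path. The step has a reaction energy that comes to -8.8 kcal/mol between the minima at the two ends of the path, in electronic energy at B3LYP-D3(BJ)/def2-SVP in the gas phase.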